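`[H]/N=[N+:8]1\C([O-])=[CH:3][C@H:5]1C=C`

Student: When this four-membered ring opens, where along the way does the C5-N8 bond let go, and how high is the climb?

Tutor: Let us begin at the reactant end, with every bond still as drawn. The reactant is `[H]/N=[N+:8]1\C([O-])=[CH:3][C@H:5]1C=C`. Read the ring off the structure. N8 carries the formal positive charge and is bonded to C5 on one side and to the carbon that bears the negatively charged oxygen on the other. That carbon is doubly bonded to C3, and C3 is singly bonded to C5. So the drawn ring has four members. Outside the ring, N8 is doubly bonded to a nitrogen that carries a hydrogen, and C5 carries a vinyl group.

Now the product, `[H]/N=[N:8]\C(=O)/[CH:3]=[CH:5]\C=C`. The ring is gone and the formal charges with it. The C5-N8 bond breaks. The C3-C5 bond rises to a double bond, and the bond between C3 and the oxygen-bearing carbon drops to a single bond. The oxygen now belongs to a carbonyl group, and the chain from C3 through C5 runs on into the vinyl group. In the transition state the reacting atoms form a ring of four atoms, the same atoms that make up the ring you started from.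

That leaves your questions in sharper form. Where on the path does the transition state lie? How long is C5-N8 once the top has been passed, and what is left of it near the product end? Do the bond changes come in one go or in separate phases?

Two conventions are needed, each said once. On the meaning of the bond measures, bond orders are Wiberg bond orders in the IAO basis. On the energies, what follows is electronic energy at B3LYP-D3(BJ)/def2-SVP in the gas phase wherever nothing else is named, with each barrier counted from the minimum at the reactant end of the path.

Start with the location of the top: the transition state comes at 37% of the stretch of the path in which the bonds change. As for its character, judged by how far the bond changes have come, the transition state is central. The height of the climb comes out as a 14.8 kcal/mol barrier in electronic energy above the minimum at the reactant end of the path at B3LYP-D3(BJ)/def2-SVP in the gas phase. A second treatment on the same geometries yields a 17.8 kcal/mol barrier in electronic energy above the minimum at the reactant end of the path at ωB97M-V/def2-TZVP//B3LYP-D3(BJ)/def2-SVP in the gas phase.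

Now walk past the top and keep your eye on the distance between C5 and N8, the one bond that has to go. In the calculation, at 48% of the stretch of the path in which the bonds change the electronic energy at B3LYP-D3(BJ)/def2-SVP in the gas phase is 13.3 kcal/mol above the minimum at the reactant end of the path, with C5-N8 at 2.05 Å (bond order 0.34).

On the question of phases, along the path the bonds change in one stage.

What remains is to look at the same pair of atoms close to the product end, where the chain is all but open, and to ask where the energy stands relative to the starting ring. The computed path has the answer: at 97% of the stretch of the path in which the bonds change the electronic energy at B3LYP-D3(BJ)/def2-SVP in the gas phase is 7.1 kcal/mol below the minimum at the reactant end of the path, with C5-N8 at 2.49 Å (bond order 0.05).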